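`CC(C)(C)O[C@:4]1(C)[CH:8]=[CH:3][CH2:5]1>>CC(C)(C)O/[C:4](C)=[CH:8]/[CH:3]=[CH2:5]`

`C[C@:4]1(C2OCCO2)[CH:8]=[CH:3][CH2:5]1>>C/[C:4](C1OCCO1)=[CH:8]\[CH:3]=[CH2:5]`

As drawn, from left to right, either reaction is an electrocyclic ring opening of a cyclobutene.

Same in the tert-butoxy member and the 1,3-dioxolan-2-yl member: a four-membered carbon ring with one double bond, one methylene and one quaternary carbon that carries a methyl group. Reading the labels, C4 is the quaternary carbon and C5 the methylene, while C8 and C3 are the alkene carbons, with C8 joined to C4 and C3 joined to C5. The changes are the same in both. C4-C5 breaks, and no new connection between atoms forms. C4-C8 rises to a double bond, C3-C5 rises to a double bond, and C8-C3 drops to a single bond.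

The one thing that differs is the second substituent on C4. In the tert-butoxy member, that is a tert-butoxy group, joined through its oxygen. The 1,3-dioxolan-2-yl group is a saturated five-membered ring of three carbons and two oxygens. In the 1,3-dioxolan-2-yl member, it is joined to C4 through the ring carbon between those oxygens. So the changed group sits right on an atom that loses a bond. Each product is an open-chain diene, a four-carbon chain running C5, C3, C8, C4, with a terminal methylene at C5 and the methyl and the changed group on C4.

The barriers are given at B3LYP-D3(BJ)/def2-SVP, in the gas phase, all of them; at 1.0 kcal/mol or less a gap counts as too close to call; both kinds of energy rest on the geometries computed at B3LYP-D3(BJ)/def2-SVP, and the harmonic frequencies are computed there too; the zero of both barriers is the reactant at its lowest located minimum; the zero-point-corrected energy is the electronic energy plus the zero-point energy of the harmonic vibrations.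

In electronic energy the calculation gives 24.6 kcal/mol for the tert-butoxy member and 39.6 kcal/mol for the 1,3-dioxolan-2-yl member; the gap is 15.0 kcal/mol, and the lower barrier is the tert-butoxy member's.

For the tert-butoxy member the barrier in the zero-point-corrected energy is 23.1 kcal/mol, for the 1,3-dioxolan-2-yl member it is 37.6 kcal/mol; the gap is 14.5 kcal/mol, and the lower barrier is the tert-butoxy member's.

The change from electronic energy to the zero-point-corrected energy moves the tert-butoxy member's barrier by -1.5 kcal/mol and the 1,3-dioxolan-2-yl member's by -2.0 kcal/mol; with its sign, as the 1,3-dioxolan-2-yl member's barrier less the tert-butoxy member's, the gap reads +15.0 kcal/mol and then +14.5 kcal/mol: a move of 0.5 kcal/mol.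

Among 177 counted pairs that 120 reactions of the class form, by size, the median move is 1.8 kcal/mol for a barrier and 0.1 kcal/mol for a gap, and eight gaps of ten move by 0.3 kcal/mol or less; of the 110 pairs whose gap is called in electronic energy, the order in the zero-point-corrected energy is the same in 109, the reverse in none and too close to call in 1; the count takes in this pair too.

With a further pair of the class in view, the gap in the zero-point-corrected energy is estimated as the gap in electronic energy, plus or minus 0.3 kcal/mol in eight cases of ten; against a gap's 0.1 kcal/mol, a barrier's own median move is 1.8 kcal/mol: twice as much or more; the 0.3 kcal/mol comes from the spread of the gaps' moves and says nothing of the error of the harmonic treatment.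

Worked on this pair: a move of 0.5 kcal/mol, beyond the allowance of 0.3 kcal/mol; and the order stands: the lower barrier is the tert-butoxy member's in electronic energy and in the zero-point-corrected energy.

How often such an estimate holds was counted on some computed cases of the class; for further cases it may hold less often.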